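Which bonds have to be made and broken in `COC(OC)[C:7]#[N+:3][N-:8][CH:9]=[CH2:2]>>COC(OC)[C:7]1=[N:3][N:8]=[CH:9][CH2:2]1`, and what barrier does this step have? The step drawn here, read from left to right, is a 1,5-electrocyclisation of an N-vinyl nitrile imine. One bond has to be made, C7-C2, and no bond has to be broken outright. The other changes are changes of bond order. N8-C9 rises to a double bond, C9-C2 drops to a single bond, and C7-N3, drawn as a triple bond in the reactant, drops to a double bond. N8-N3 is drawn as a single bond on both sides of the arrow.

The reactant `[CH2:2]=[CH:9][N-:8][N+:3]#[C:7]C(OC)OC` is an open chain of five reacting atoms in the order C7, N3, N8, C9, C2. Its formal charges stand in the middle of that chain: N3 bears the positive charge and N8 the negative one, and neither nitrogen bears a hydrogen or a substituent. C7 stands at one end of the chain and bears a dimethoxymethyl group, a carbon with one hydrogen and two methoxy groups. C9 bears one hydrogen, and C2, at the other end of the chain, is a methylene end with two hydrogens. The two chain ends, C7 and C2, are the atoms that the new bond joins.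

In the product `COC(OC)[C:7]1=[N:3][N:8]=[CH:9][CH2:2]1` the new C7-C2 bond closes a five-membered ring of three carbons and two nitrogens. N3 and N8 bear no formal charge, C7 bears the dimethoxymethyl group, and C2 is a ring methylene.

Counted from the reactant at its lowest located minimum: electronic energies, gas phase, geometries from B3LYP-D3(BJ)/def2-SVP throughout. -3.6 kcal/mol: by so much this step's barrier moves from M06-2X/def2-TZVP, 16.9 kcal/mol, to ωB97M-V/def2-TZVP, 13.3 kcal/mol. The class's own record, 99 steps computed alike: a median move of -4.1 kcal/mol, eight of ten from -5.1 kcal/mol to -3.7 kcal/mol: this step lies over the upper end of that span. Add the class's median to a barrier at M06-2X/def2-TZVP: in eight of ten or more of these steps the sum lay within 1.0 kcal/mol of the barrier at ωB97M-V/def2-TZVP; on a next step of the class allow for as much. This step's own sum, 12.8 kcal/mol, misses its barrier at ωB97M-V/def2-TZVP by 0.5 kcal/mol: within the allowance; the allowance is the longer of the span's two sides, so a step beyond the span's nearer end can still lie within the allowance; without the median added the miss is 3.6 kcal/mol; this step is itself among the 99 steps counted.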